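`C[S:5]C.C[CH2:7][Cl:3]`

Sulfur S5 of `CSC` carries two methyl groups, and the methylene carbon C7 of `C[CH2:7][Cl:3]` carries one methyl group, two hydrogens and the chlorine Cl3. The reaction as drawn is `C[S:5]C.C[CH2:7][Cl:3]>>C[S+:5](C)[CH2:7]C.[Cl-:3]`. Across the arrow, S5-C7 forms and C7-Cl3 breaks; S5 ends with a formal positive charge and Cl3 ends as a chloride anion. The two neutral partners thus give a cation and an anion. The step drawn here, read from left to right, is a bimolecular alkylation of a sulfide by an alkyl halide to a sulfonium salt.

From these structures one would expect S5 to be only a moderately strong nucleophile, with the methyl group on C7 slightly raising the barrier. The forecaster reasoned that chloride would be a fair leaving group and that the carbon-chlorine bond would have to stretch considerably before the charge separated. It thought the continuum should stabilise the charge-separated transition state substantially. The forecaster inferred a barrier from these points. The forecaster argued that a weak sulfur nucleophile and the need to generate charge should put the change in C7-Cl3 ahead of the change in S5-C7. The forecaster assumed a roughly thermoneutral reaction, which should place the transition state in the central part of the path. It expected one transition state and no intermediate, so the path should run in one stage.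

For the numbers that follow, barriers are counted from the complex of the two partners; unless something else is named they are given in electronic energy, in a conductor-like polarizable continuum model of acetonitrile, at B3LYP-D3(BJ)/ma-def2-SVP (with p functions on hydrogen); the geometries were optimised in that medium too. By bond order is meant the Wiberg bond order in the IAO basis. The atoms to watch are S5, C7 and Cl3. 2% into the stretch of the path in which the bonds change, the electronic energy at B3LYP-D3(BJ)/ma-def2-SVP (with p functions on hydrogen) in a conductor-like polarizable continuum model of acetonitrile stands at 5.5 kcal/mol above the complex of the two partners; S5-C7 is 2.96 Å long (bond order 0.04), C7-Cl3 is 1.95 Å long (0.87).

Where does the transition state lie? The transition state lies at 47% of the stretch of the path in which the bonds change. The blind forecast that the transition state would be central holds: the two forming and breaking bonds have made 48% of their change in bond order at the transition state, on average: by that measure (under 40% early, over 60% late) it is central; where it lies on the way, in per cent of the stretch, is another measure.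

How high is the barrier? The calculation gives a barrier in electronic energy above the complex of the two partners at ωB97M-V/def2-TZVP//B3LYP-D3(BJ)/ma-def2-SVP (with p functions on hydrogen) in a conductor-like polarizable continuum model of acetonitrile that comes to 24.2 kcal/mol. Beside it stands a barrier in electronic energy above the complex of the two partners at B3LYP-D3(BJ)/ma-def2-SVP (with p functions on hydrogen) in a conductor-like polarizable continuum model of acetonitrile that comes to 16.6 kcal/mol. The blind forecast of 22.0 kcal/mol for the barrier in electronic energy above the complex of the two partners at B3LYP-D3(BJ)/ma-def2-SVP (with p functions on hydrogen) in a conductor-like polarizable continuum model of acetonitrile was 5.4 kcal/mol too high.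

Do S5-C7 and C7-Cl3 change together or one after the other? C7-Cl3 is half changed at 42% of the stretch of the path in which the bonds change, and S5-C7 is half changed at 56% of that stretch. The blind forecast that C7-Cl3 would change before S5-C7 along the path has the numbers leaning in its favour: they put C7-Cl3 ahead, though not by enough on every measure for a firm call. On the shape of the path, the forecast that the path would run in one stage holds: along the path the bonds change in one stage.

Attention returns to S5, C7 and Cl3. 97% into the stretch of the path in which the bonds change, the electronic energy at B3LYP-D3(BJ)/ma-def2-SVP (with p functions on hydrogen) in a conductor-like polarizable continuum model of acetonitrile stands at 1.7 kcal/mol above the complex of the two partners; S5-C7 is 2.00 Å long (bond order 0.87), C7-Cl3 is 2.89 Å long (0.05). At 97% of that stretch the path is not yet at its end: the energy there lies 11.6 kcal/mol above the minimum at the product end of the path. The calculation arrives at a reaction energy in electronic energy between the minima at the two ends of the path at B3LYP-D3(BJ)/ma-def2-SVP (with p functions on hydrogen) in a conductor-like polarizable continuum model of acetonitrile that comes to -9.9 kcal/mol.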